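What sits on the reacting atoms? In `C[CH:7](C)[S:4][S@@:6](c1ccco1)=[O:8]>>C[C:7](C)=[S:4].c1coc([S:6][OH:8])c1`, C7 carries two methyl groups, the hydrogen H7 and the sulfur S4. S4 is joined to S6, and S6 bears the oxygen O8 and a furan ring. As drawn, from left to right, this step is a syn elimination of a thiosulfinate over five centres, giving a thiocarbonyl compound and a sulfenic acid. H7-O8 forms; H7-C7 and S4-S6 break. C7-S4 rises to a double bond and S6-O8 drops to a single bond. H7, C7, S4, S6 and O8 form a ring of five atoms at the transition state.

What should such a step cost? From these structures one would expect S4-S6 to be the weakest link of the chain. The forecaster reasoned that the oxygen on S6 should ease that cleavage further. The two methyl groups should steady the new double bond at C7. The forecaster judged that a small ring would be awkward for a hydrogen passing from carbon to oxygen. The forecaster concluded that a barrier would remain despite those aids. The forecaster judged the carbon-sulfur double bond a weak one and the sulfenic acid a fragile one. Forming them should then cost energy, leaving the reaction uphill in electronic energy.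

Before any height can be named, the terms of the count have to be known. The level is ωB97M-V/def2-TZVP//B3LYP-D3(BJ)/def2-SVP in the gas phase, the energies are given in electronic energy and a barrier is counted from the reactant at its lowest located minimum, unless something else is named. On those terms the calculation arrives at a 29.9 kcal/mol barrier in electronic energy above the reactant at its lowest located minimum at ωB97M-V/def2-TZVP//B3LYP-D3(BJ)/def2-SVP in the gas phase. On the height of the climb, the blind forecast of 29.0 kcal/mol for the barrier in electronic energy above the reactant at its lowest located minimum at ωB97M-V/def2-TZVP//B3LYP-D3(BJ)/def2-SVP in the gas phase came out 0.9 kcal/mol too low, which counts as a hit.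

What does the bare electronic energy leave out? Zero-point energy is the vibrational energy that a molecule keeps even in its lowest state. With this term the step shows a 26.1 kcal/mol barrier in electronic energy with zero-point energy above the reactant at its lowest located minimum at ωB97M-V/def2-TZVP//B3LYP-D3(BJ)/def2-SVP in the gas phase. What about heat? The step then has a 25.9 kcal/mol barrier in enthalpy above the reactant at its lowest located minimum at ωB97M-V/def2-TZVP//B3LYP-D3(BJ)/def2-SVP in the gas phase. And the free energy? The harmonic route yields a 26.2 kcal/mol barrier in free energy (harmonic, 1 atm) above the reactant at its lowest located minimum at ωB97M-V/def2-TZVP//B3LYP-D3(BJ)/def2-SVP in the gas phase. Can the low modes be trusted? The treatment after Grimme brings a 26.1 kcal/mol barrier in free energy (low modes after Grimme, 1 atm) above the reactant at its lowest located minimum at ωB97M-V/def2-TZVP//B3LYP-D3(BJ)/def2-SVP in the gas phase. Which standard state is assumed? For the other one, the harmonic route yields a 26.2 kcal/mol barrier in free energy (harmonic, 1 M) above the reactant at its lowest located minimum at ωB97M-V/def2-TZVP//B3LYP-D3(BJ)/def2-SVP in the gas phase. The Grimme route yields a 26.1 kcal/mol barrier in free energy (low modes after Grimme, 1 M) above the reactant at its lowest located minimum at ωB97M-V/def2-TZVP//B3LYP-D3(BJ)/def2-SVP in the gas phase.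

From where is the climb counted? The minimum at the reactant end of the path serves as a zero of its own, and it offers a 29.9 kcal/mol barrier in electronic energy above the minimum at the reactant end of the path at ωB97M-V/def2-TZVP//B3LYP-D3(BJ)/def2-SVP in the gas phase.

Where does the step lead? The path closes with a 3.5 kcal/mol reaction energy in electronic energy between the minima at the two ends of the path at ωB97M-V/def2-TZVP//B3LYP-D3(BJ)/def2-SVP in the gas phase. Its ends also show a -6.4 kcal/mol reaction energy in electronic energy between the minima at the two ends of the path at B3LYP-D3(BJ)/def2-SVP in the gas phase. Separation brings a 12.0 kcal/mol reaction energy in electronic energy between the separate, relaxed molecules of the two sides at ωB97M-V/def2-TZVP//B3LYP-D3(BJ)/def2-SVP in the gas phase. The blind forecast of 10.0 kcal/mol for the reaction energy in electronic energy between the separate, relaxed molecules of the two sides at ωB97M-V/def2-TZVP//B3LYP-D3(BJ)/def2-SVP in the gas phase came out 2.0 kcal/mol too low, which counts as a hit.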